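Reading the groups off `COC(=O)[CH:3]=[N+:2]=[N-:4].c1coc([C:7]#[CH:1])n1>>COC(=O)[C@H:3]1[N:2]=[N:4][CH:1]=[C:7]1c1ncco1`, C3 of the diazo compound carries one hydrogen and the methyl ester group, and C7 of the alkyne carries the oxazole ring. The step drawn here, read from left to right, is a 1,3-dipolar cycloaddition of a diazo compound to an alkyne. The diazo compound is methyl diazoacetate: C3 is double-bonded to N2, N2 bears the formal plus charge, and the terminal nitrogen N4 bears the formal minus charge. The alkyne is joined to the oxazole through the ring carbon between its oxygen and its nitrogen, and its far carbon, C1, is a terminal one with a single hydrogen. Two bonds form: C3-C7 joins the ester-bearing carbon to the oxazole-bearing carbon, and N4-C1 joins the terminal nitrogen to the hydrogen-bearing alkyne carbon. These two bonds close a ring of five atoms in the product. C3-N2 drops to a single bond, and C7-C1, triple in the alkyne, is drawn double in the product. The product shows no formal charge on N2 or N4. C3, now bonded to hydrogen, the ester group, N2 and C7, is drawn as a stereocentre.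

Nothing was optimised in a solvent model: the gas-phase geometries are kept, and the energy in such a model is computed on them as they are; each barrier stands above the separated molecules; every barrier here is an electronic energy at B3LYP-D3(BJ)/def2-SVP. This step's barrier is 15.2 kcal/mol in a conductor-like polarizable continuum model of acetonitrile and 14.4 kcal/mol in the SMD (solvation model based on density) continuum model of acetonitrile: a change of -0.8 kcal/mol. Among the steps counted for the class, 520 in all, eight of ten shifts lie from -1.3 kcal/mol to -0.2 kcal/mol, around a median of -0.8 kcal/mol; this step, itself counted, lies within that span. When a further step of the class is taken up, the barrier in the SMD model of acetonitrile is estimated as the one in the conductor-like model of acetonitrile less 0.8 kcal/mol, the margin being 0.6 kcal/mol (so far does the span reach from its median); the margin is as wide as the shift scatters in the class and says nothing of a model's accuracy; at 0.6 kcal/mol the margin is over half of the median's 0.8 kcal/mol: the rule says which way the barrier shifts rather than how far. Put to this step, the rule gives 15.2 kcal/mol less 0.8 kcal/mol, or 14.4 kcal/mol: to the tenth the barrier computed in the SMD model of acetonitrile; without the 0.8 kcal/mol of the rule the gap is 0.8 kcal/mol.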